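`CO[C:9](C)=[C:2]=O.COC(=O)OC[CH:4]=[O:5]>>COC(=O)OC[C@@H:4]1[C@@:9](C)(OC)[C:2](=O)[O:5]1`

`C[C:9](F)=[C:2]=O.COC(=O)OC[CH:4]=[O:5]>>COC(=O)OC[C@H:4]1[C@:9](C)(F)[C:2](=O)[O:5]1`

Taken from left to right as drawn, each of the two reactions is a [2+2] cycloaddition of a ketene with a carbonyl compound to a beta-lactone.

Both reactions have the same aldehyde on the left-hand side, `COC(=O)OC[CH:4]=[O:5]`, with C4 doubly bonded to O5 and carrying a hydrogen and the methylene of the methyl carbonate chain. Its partner in each case is a ketene in which C9 is doubly bonded to C2, C2 is doubly bonded to an oxygen, and C9 carries a methyl group: `CO[C:9](C)=[C:2]=O` in the methoxy member and `C[C:9](F)=[C:2]=O` in the fluoro member. The right-hand side of each reaction is one molecule holding a four-membered ring. That ring runs through C4, C9, C2 and O5, and the oxygen on C2 lies outside it as a carbonyl oxygen. In both members, C9-C4 and C2-O5 are new bonds, absent from the left-hand side. C9-C2 drops to a single bond, and C4-O5 drops to a single bond. The one group changed from member to member stands on C9: a methoxy group, bonded through its oxygen, in the methoxy member, and a fluorine atom in the fluoro member. On the left-hand side that group sits on C9 as a doubly bonded ketene carbon, on the right-hand side on C9 as a ring carbon bonded to C4 and C2: on each side, on an atom whose bonds change.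

Reaction energies are ranked with their signs, the more negative being the lower, and not ranked at 1.0 kcal/mol or less apart; one definition serves both members: right-hand side less left-hand side, taken between the separate, relaxed molecules of the two sides; gas phase and electronic energy are common to the four reaction energies; structures are not part of the comparison: reactants and products are those optimised at B3LYP-D3(BJ)/def2-SVP for both levels.

The methoxy member has a reaction energy of -43.4 kcal/mol at B3LYP-D3(BJ)/def2-SVP, the fluoro member one of -46.4 kcal/mol; the two differ by 3.0 kcal/mol, with the fluoro member the lower.

The methoxy member's reaction energy at B3LYP-D3(BJ)/def2-TZVP amounts to -36.2 kcal/mol, the fluoro member's to -39.6 kcal/mol: a difference of 3.4 kcal/mol, and the fluoro member lies lower.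

Subtracting the methoxy member's reaction energy from the fluoro member's gives the energy of a formal exchange: the fluoro member's reaction forwards, the methoxy member's backwards.

Putting B3LYP-D3(BJ)/def2-TZVP in place of B3LYP-D3(BJ)/def2-SVP shifts the methoxy member's reaction energy by +7.2 kcal/mol and the fluoro member's by +6.8 kcal/mol; the difference between the two changes by 0.4 kcal/mol, from -3.0 kcal/mol to -3.4 kcal/mol.

For this class the count runs over 461 pairs, which draw on 357 reactions: the median sizes are 6.2 kcal/mol for the shift of a reaction energy and 0.4 kcal/mol for the change of a difference; in eight pairs out of ten the change stays at 1.1 kcal/mol or less; a lower member is named at B3LYP-D3(BJ)/def2-SVP in 393 pairs; at B3LYP-D3(BJ)/def2-TZVP that member stays lower in 382, gives way in none, and the call is too close in 11; this pair was itself counted for the class.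

Given a further pair from this class, the difference at B3LYP-D3(BJ)/def2-SVP is kept as the estimate at B3LYP-D3(BJ)/def2-TZVP, with 1.1 kcal/mol either way covering eight cases out of ten; the lower member stays the lower in 382 of 393 pairs that can be ranked; for a single reaction energy the median shift is 6.2 kcal/mol: at least twice a difference's 0.4 kcal/mol; what is measured is the change of level, not the error of either level.

This pair's own difference changes by 0.4 kcal/mol between the two settings, within the rule's 1.1 kcal/mol; at B3LYP-D3(BJ)/def2-SVP as at B3LYP-D3(BJ)/def2-TZVP, the lower reaction energy belongs to the fluoro member.

How often such an estimate holds was counted on some computed cases of the class; for further cases it may hold less often.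

B3LYP-D3(BJ)/def2-TZVP puts the reaction energies too high: on the same geometries ωB97M-V/def2-TZVP gives -44.0 kcal/mol for the methoxy member and -47.0 kcal/mol for the fluoro member.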